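I start from the reaction as drawn: `[CH:1]#[N+:6][NH-:5].Fc1cc(F)cc([C:3]#[CH:9])c1>>Fc1cc(F)cc(-[c:3]2[cH:1][n:6][nH:5][cH:9]2)c1`. The forecaster thought of one event on seeing it: the two ends of a linear three-atom chain would add across the triple bond of the alkyne, and a five-membered ring would close.

The step drawn here, read from left to right, is a 1,3-dipolar cycloaddition of a nitrile imine to an alkyne.

Partner A is `[CH:1]#[N+:6][NH-:5]`, which bears C1, N5 and N6, and partner B is `[CH:9]#[C:3]c1cc(F)cc(F)c1`, which bears C3 and C9. I read the atoms off the drawing and commit to that reading. C1 carries one hydrogen and is joined to N6 by a triple bond. N6 is joined to N5. N6 carries the plus charge and N5 the minus charge. N5 carries one hydrogen, and it keeps that hydrogen in the product. C3 and C9 are the two ends of the triple bond of partner B. C3 bears the difluorophenyl ring, and C9 bears a hydrogen. In the product C1 is bonded to C3 and N5 is bonded to C9. So two new bonds form, C1-C3 and N5-C9. The ring that closes holds three carbons and two nitrogens: C1, C3, C9, N5 and N6. The difluorophenyl ring stays on C3 as a substituent.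

Now to what the forecaster expected. The forecaster reasoned that C3, the internal carbon, would be the harder carbon to reach. It reasoned that the aryl group would pull mildly on electrons and leave C3 the smaller-coefficient site for C1. The forecaster concluded that this orientation should be somewhat less favorable than the opposite one. It thought that this should push the barrier up somewhat. On the shape of the saddle point, the forecaster reasoned that C1-C3 should run ahead, with C1 as the most reactive end of the chain. It expected N5-C9 to lag and to be the longer of the two bonds. The forecaster argued that the saddle point should lie early, given a strongly exothermic reaction with forming bonds still long.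

Now I turn to the calculation. The saddle point has a single imaginary frequency of 402i cm-1.

I begin with the carbon-carbon bond. The optimised structure has C1-C3 measuring 2.36 Å at the transition state. The forecast of 2.25 Å for C1-C3 proved 0.11 Å too short, which counts as a hit.

Next I take the nitrogen end. Here the structure has N5-C9 measuring 2.35 Å. The forecast of 2.55 Å for N5-C9 proved 0.20 Å too long.

I need the finished ring for comparison. The path ends with C1-C3 measuring 1.43 Å at the product end of the path and N5-C9 measuring 1.36 Å.

Lengths alone leave one question open, so I move to bond orders. Bond orders are Wiberg bond orders in the IAO basis and charges are IAO charges, at B3LYP-D3(BJ)/def2-SVP. How far have the new bonds come? The calculation has C1-C3 with a bond order of 0.22 at the transition state and N5-C9 with a bond order of 0.22. On average the two forming bonds stand at 17% of their change in bond order. N5-C9 and C1-C3 are about equally far along at the transition state, with a synchronicity of 0.99 at the transition state. The bonds of the old framework stand at N6-N5 with a bond order of 1.49 at the transition state, C1-N6 with a bond order of 2.15 and C3-C9 with a bond order of 2.58.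

Then I look at the motion through the saddle point. Of the stretching of the two forming bonds in the imaginary mode, C1-C3 makes up 61%, and of the stretching of the two forming bonds in the imaginary mode, N5-C9 makes up 39%.

Charge moves between the two molecules as well. Partner A has given up 0.07 e of charge at the transition state, and partner B has taken up 0.07 e of charge at the transition state.

The blind forecast that the transition state would be early holds: the saddle point is early.

Energies come next. The setting, unless another is named: electronic energy, ωB97M-V/def2-TZVP//B3LYP-D3(BJ)/def2-SVP, the gas phase, with a barrier measured from the complex of the two partners. Across the whole path the calculation has a -108.2 kcal/mol reaction energy at ωB97M-V/def2-TZVP//B3LYP-D3(BJ)/def2-SVP in the gas phase, in electronic energy, between the minima at the two ends of the path.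

Each partner has to be deformed to reach its saddle-point geometry. The electronic distortion energy of partner A at B3LYP-D3(BJ)/def2-SVP in the gas phase, 10.5 kcal/mol, is larger than that of partner B, 6.7 kcal/mol. The two deformed partners then interact. The 10.5 kcal/mol of electronic energy to distort partner A, the 6.7 kcal/mol of electronic energy to distort partner B and the electronic interaction energy of -10.7 kcal/mol between them add up to the barrier of 6.5 kcal/mol in electronic energy above the separated molecules at B3LYP-D3(BJ)/def2-SVP in the gas phase.

One height remains, the one I set out to find. The computed climb is a barrier of 12.4 kcal/mol at ωB97M-V/def2-TZVP//B3LYP-D3(BJ)/def2-SVP in the gas phase, in electronic energy, above the complex of the two partners. The blind forecast of 14.0 kcal/mol for the barrier in electronic energy above the complex of the two partners at ωB97M-V/def2-TZVP//B3LYP-D3(BJ)/def2-SVP in the gas phase proved 1.6 kcal/mol too high, which counts as a hit.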